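To get from left to right in `C1COC([c:4]2[n:9][n:11][cH:8][n:2][n:5]2)O1.[CH:1]#[CH:10]>>C1COC([C@:4]23[N:9]=[N:11][C@H:8]([N:2]=[N:5]2)[CH:1]=[CH:10]3)O1`, I have to make two new bonds, C8-C1 and C4-C10. Nothing is drawn as breaking. The ring atoms of `[cH:8]1[n:11][n:9][c:4](C2OCCO2)[n:5][n:2]1` all stay joined to their neighbours, and the two carbons of `[CH:1]#[CH:10]` stay joined to each other. What alters is the way those bonds are drawn. C8-N2, C8-N11, N5-C4 and N9-C4 each drop to a single bond, N2-N5 and N11-N9 each rise to a double bond, and C1-C10 drops to a double bond. The alkyne carries one hydrogen on each carbon, and the labels tie C1 to C8 and C10 to C4. The product, `[CH:1]1=[CH:10][C@:4]2(C3OCCO3)[N:5]=[N:2][C@H:8]1[N:11]=[N:9]2`, is a cage: C4 and C8 are linked by three bridges, one through N5 and N2, one through N9 and N11, and one through C10 and C1. In that cage C8 has single bonds to N2, N11, C1 and its hydrogen, and C4 has single bonds to N5, N9, C10 and the group it carries.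

All four members run through this same change, with the same labels on the reacting atoms and the same alkyne. The starting ring has six members, four nitrogens and two carbons, with each carbon joined to two nitrogens. One ring carbon, C8, carries a hydrogen. The other, C4, carries the group that varies, and that group stands directly on one end of a new bond. The other three starting rings are `c1nnc(C2CC2)nn1` for the cyclopropyl member, `c1nnc(C2CCC2)nn1` for the cyclobutyl member and `c1nnc(-c2ncco2)nn1` for the oxazol-2-yl member.

In every member the group is itself a ring, tied on through one of its own carbons. Read that way, the four fall into two pairs. In the 1,3-dioxolan-2-yl and oxazol-2-yl groups, the linking carbon has two ring neighbours that are not carbon: two oxygens in 1,3-dioxolan-2-yl, an oxygen and a nitrogen in oxazol-2-yl. In the cyclopropyl and cyclobutyl groups, the linking carbon has only carbon neighbours in its ring. The cyclopropyl group is a three-membered ring, the cyclobutyl group a four-membered ring, and the other two are five-membered rings. The oxazol-2-yl ring is drawn with a carbon-nitrogen double bond and a carbon-carbon double bond, while the other three groups have single bonds throughout.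

A few questions are open. How high is the climb for each group? Does its height go along with the reaction energy? Where do the two new bonds stand at the saddle point? And does the height go along with the charge on C4, the atom that carries the group?

Start with the climb. Unless something else is named, barriers are counted from the separated molecules and given in electronic energy, in the gas phase, at ωB97M-V/def2-TZVP//B3LYP-D3(BJ)/def2-SVP. Side by side, in rising order of the barrier in electronic energy above the separated molecules at ωB97M-V/def2-TZVP//B3LYP-D3(BJ)/def2-SVP in the gas phase: the 1,3-dioxolan-2-yl member, 15.4 kcal/mol, and the oxazol-2-yl member, 15.6 kcal/mol, about the same; the cyclobutyl member, 17.2 kcal/mol, and the cyclopropyl member, 18.1 kcal/mol, about the same. The four groups span a range of 2.7 kcal/mol between the lowest and the highest value of the barrier in electronic energy above the separated molecules at ωB97M-V/def2-TZVP//B3LYP-D3(BJ)/def2-SVP in the gas phase in the series.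

Now the other end of the step, the cage products. In rising order of the reaction energy in electronic energy between the separate, relaxed molecules of the two sides at ωB97M-V/def2-TZVP//B3LYP-D3(BJ)/def2-SVP in the gas phase: the oxazol-2-yl member, -43.7 kcal/mol, and the 1,3-dioxolan-2-yl member, -42.7 kcal/mol, about the same; the cyclobutyl member, -40.5 kcal/mol; the cyclopropyl member, -38.4 kcal/mol. Does the reaction energy go along with the barrier here? Among the four members, in every pair that differs in both, the lower barrier in electronic energy above the separated molecules at ωB97M-V/def2-TZVP//B3LYP-D3(BJ)/def2-SVP in the gas phase goes with the lower reaction energy between the separate, relaxed molecules of the two sides. Next come the two new bonds at the saddle point.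

Which gap stays wider, the one at the carbon with the hydrogen or the one at the carbon with the group? C4-C10 at the transition state of the 1,3-dioxolan-2-yl member, 2.19 Å, is longer than C8-C1, 2.15 Å, and C4-C10 at the transition state of the cyclopropyl member, 2.20 Å, is longer than C8-C1, 2.12 Å. In the remaining pair, C4-C10 at the transition state of the cyclobutyl member, 2.19 Å, is longer than C8-C1, 2.15 Å, and C4-C10 at the transition state of the oxazol-2-yl member, 2.21 Å, is longer than C8-C1, 2.15 Å.

How much of each new bond is already there at that point? Charges are IAO charges and bond orders are Wiberg bond orders in the IAO basis, at B3LYP-D3(BJ)/def2-SVP. On the path as a whole, the transition state is early in all four members. Take the cyclopropyl member: C8-C1 has made 34% of its change in bond order at the transition state of the cyclopropyl member, and C4-C10 has made 30% of its change in bond order. C8-C1 and C4-C10 are about equally far along at the transition state of the cyclopropyl member. For the oxazol-2-yl member, C8-C1 has made 32% of its change in bond order at the transition state of the oxazol-2-yl member, and C4-C10 has made 29% of its change in bond order. At the transition state of the oxazol-2-yl member, C8-C1 and C4-C10 are about equally far along.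

That leaves the atom where the groups are attached. C4 is one end of a new bond, and it is the ring atom that each group touches directly. What charge does it carry at the saddle point? In rising order of the charge on C4 at the transition state: the 1,3-dioxolan-2-yl member, 0.15 e, and the oxazol-2-yl member, 0.16 e, about the same; the cyclobutyl member, 0.19 e, and the cyclopropyl member, 0.20 e, about the same. Does the charge on C4 go along with the barrier here? Among the four members, in every pair that differs in both, the lower barrier in electronic energy above the separated molecules at ωB97M-V/def2-TZVP//B3LYP-D3(BJ)/def2-SVP in the gas phase goes with the less positive charge on C4 at the transition state.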